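Start with what the forecaster could see. It had the drawn structures, the list of bonds that change, the method and the medium. It had no number from any calculation. You are in the same position for the next few minutes, so look at the molecule with me.

The reactant is `C#[C:3][CH2:7][C:1](=O)[OH:9]`. C7 is a methylene carbon, and it holds two neighbours that matter: the alkyne carbon C3 on one side and the carboxyl carbon C1 on the other. C1 carries the hydroxyl oxygen O9. The products are `O=[C:1]=[CH2:7]` and `C#[C:3][OH:9]`. Which bonds must change? C7-C3 breaks. C1-O9 breaks. O9-C3 forms. C7-C1 rises to a double bond. Count the atoms involved and you find four, C1, O9, C3 and C7, so the reacting atoms close a ring of four at the saddle point.

How did the forecast go from there? The forecaster reasoned that an exchange of bonds around so small a ring should be unfavourable by its orbital topology. It thought the alkyne carbon a poor place for the oxygen to attach, because the triple bond would have to rehybridise in part. The forecaster held that nothing else in the molecule would help. It judged both products to be high in energy, so it expected the saddle point to look like them. Both breaking bonds should therefore be stretched already, with C7-C3 expected to be the longer of the two. The barrier was expected to stand above the cost of the reaction itself because of the ring.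

Now the calculation, geometry first. At the saddle point the ring shows 1.51 Å for O9-C3 and 1.55 Å for C7-C3 and 1.91 Å for C1-O9 at the transition state. Lengths alone do not tell you what share of its change each bond has made, and for that you need a second measure: by bond order is meant the Wiberg bond order in the IAO basis, by charge the IAO charge, at B3LYP-D3(BJ)/def2-SVP on the data set's geometries. On the two breaking bonds, the bond order of C1-O9 at the transition state, 0.37, is smaller than that of C7-C3, 0.87. What about shares of change? The calculation gives this for the breaking pair: C7-C3 has made 17% of its change in bond order at the transition state, and C1-O9 has made 66% of its change in bond order. For the new bond, O9-C3 has made 65% of its change in bond order. Set side by side, at the transition state, C7-C3 is less advanced than O9-C3. Over the whole ring, the three forming and breaking bonds have made 50% of their change in bond order on average at the transition state.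

Next you need energies, and a convention for them: what follows is electronic energy at B3LYP-D3/TZVP in the gas phase wherever nothing else is named, with each barrier counted from the reactant as the data set optimised it on its own. The energies are the RGD1 data set's own, at B3LYP-D3/TZVP; the set assigned the saddle point to this reaction with a trained classifier and reports no path followed from it at a DFT level; bond orders and charges are ours, at B3LYP-D3(BJ)/def2-SVP on the data set's geometries. How high is the climb? The calculation gives a barrier of 89.3 kcal/mol in electronic energy at B3LYP-D3/TZVP in the gas phase (above the reactant as the data set optimised it on its own). For the two sides it gives a reaction energy of 48.9 kcal/mol in electronic energy at B3LYP-D3/TZVP in the gas phase (between the molecules of the two sides, each as the data set optimised it on its own). For the way back it gives a 40.4 kcal/mol reverse barrier in electronic energy at B3LYP-D3/TZVP in the gas phase (above the separate products, each as the data set optimised it on its own).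

That leaves the four guesses, one at a time. On the height of the climb: the blind forecast of 78.0 kcal/mol for the barrier in electronic energy at B3LYP-D3/TZVP in the gas phase (above the reactant as the data set optimised it on its own) came out 11.3 kcal/mol too low. On the look of the saddle point: the blind forecast that the transition state would be late does not hold: the saddle point is central. On the carbon-carbon bond of the ring: the blind forecast of 2.10 Å for C7-C3 at the transition state came out 0.55 Å too long. On the carbon-oxygen bond that breaks: the forecast of 1.95 Å for C1-O9 came out 0.04 Å too long, which counts as a hit.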